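`CC(O)(C[CH:4](C)O)[C:2](C)=[O:7]`

Start with the bonds, class: C4-C2 forms, O7-H4 forms, C4-H4 breaks, and C2-O7 drops to a single bond. What does that do to the molecule? You begin with `C[C:2](=[O:7])C(C)(O)C[CH:4](C)O`, a chain with a ketone carbon, C2, double-bonded to O7. At the other end of the reacting stretch, C4 carries a methyl group, a hydroxyl group and H4. Two carbons stand between C2 and C4: a methylene group and the carbon that bears a methyl and a hydroxyl group. Join C4 to C2, and a ring of four carbons closes. H4 leaves C4 and lands on O7, which is then the oxygen of a hydroxyl group on C2. The product is `CC1(O)CC(C)(O)C1(C)O`.

At the saddle point, the reacting atoms C4, C2, O7 and H4 form a ring of four atoms. This saddle point and the minima on both sides were optimised at B3LYP-D3(BJ)/def2-SVP, the geometry's own level. Every other level you meet today is a single point on those geometries. Two questions are open. How high is the barrier? And how far does its number differ from level to level?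

The level is B3LYP-D3(BJ)/def2-SVP in the gas phase and the energies are given in electronic energy, unless something else is named; a barrier is counted from the minimum at the reactant end of the path. At the geometry's own level, the calculation finds an 85.6 kcal/mol barrier in electronic energy above the minimum at the reactant end of the path at B3LYP-D3(BJ)/def2-SVP in the gas phase. What about the far end of the path? Here you get a 16.7 kcal/mol reaction energy in electronic energy between the minima at the two ends of the path at B3LYP-D3(BJ)/def2-SVP in the gas phase.

Now keep the geometries and change the level. Take B3LYP/def2-SVP next. For the barrier, you have an 87.1 kcal/mol barrier in electronic energy above the minimum at the reactant end of the path at B3LYP/def2-SVP//B3LYP-D3(BJ)/def2-SVP in the gas phase. The two ends of the path stand at an 18.1 kcal/mol reaction energy in electronic energy between the minima at the two ends of the path at B3LYP/def2-SVP//B3LYP-D3(BJ)/def2-SVP in the gas phase. What is the shift? Going from B3LYP-D3(BJ)/def2-SVP to B3LYP/def2-SVP//B3LYP-D3(BJ)/def2-SVP, in electronic energy in the gas phase, raises the barrier, counted from the minimum at the reactant end of the path, by 1.5 kcal/mol.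

Turn now to M06-2X/def2-TZVP. This single point yields an 85.8 kcal/mol barrier in electronic energy above the minimum at the reactant end of the path at M06-2X/def2-TZVP//B3LYP-D3(BJ)/def2-SVP in the gas phase. For the reaction, you write down a 13.7 kcal/mol reaction energy in electronic energy between the minima at the two ends of the path at M06-2X/def2-TZVP//B3LYP-D3(BJ)/def2-SVP in the gas phase. And the shift here? Going from B3LYP-D3(BJ)/def2-SVP to M06-2X/def2-TZVP//B3LYP-D3(BJ)/def2-SVP, in electronic energy in the gas phase, moves the barrier, counted from the minimum at the reactant end of the path, by 0.3 kcal/mol, which counts as about the same.

One level remains. On the same saddle point, you now read an 85.5 kcal/mol barrier in electronic energy above the minimum at the reactant end of the path at ωB97M-V/def2-TZVP//B3LYP-D3(BJ)/def2-SVP in the gas phase. The ends of the path come out at a 13.6 kcal/mol reaction energy in electronic energy between the minima at the two ends of the path at ωB97M-V/def2-TZVP//B3LYP-D3(BJ)/def2-SVP in the gas phase. Finally, the shift for this level: going from B3LYP-D3(BJ)/def2-SVP to ωB97M-V/def2-TZVP//B3LYP-D3(BJ)/def2-SVP, in electronic energy in the gas phase, moves the barrier, counted from the minimum at the reactant end of the path, by 0.1 kcal/mol, which counts as about the same.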